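How far apart are the two ends of this chain when the ring starts to close? I begin with the drawing: `CC(C)C[C:3]#[N+:2][CH-:5][C:7](C(F)(F)F)=[O:4]>>CC(C)C[c:3]1[n:2][cH:5][c:7](C(F)(F)F)[o:4]1`. The step drawn here, read from left to right, is a ring closure of a C-acyl nitrile ylide to an oxazole.

I start with the left side. C3 is triple-bonded to N2, and N2 carries the formal plus charge. C5 carries the formal minus charge and one hydrogen. C7 is double-bonded to O4 and bears the trifluoromethyl group. C3 bears the isobutyl group.

Now the right side. The product has a five-membered ring. It closes through C3-O4, the one bond that forms. Nothing breaks. I read the other changes off the drawing. C7-O4 drops to a single bond. C5-C7 rises to a double bond. C3-N2 ends as a double bond of the ring.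

That gives me my questions, and I take them in turn. What is the gap between C3 and O4 at the saddle point? How far has the new bond come there? What has happened to the bonds around it? What do the two ends of the new bond carry? How high is the climb, and where does it end?

I begin with the gap. The optimised structure has a C3-O4 distance of 2.52 Å at the transition state. Against that stands a C3-O4 distance of 1.36 Å at the product end of the path.

Next I need the bond orders. The charges are IAO charges and the bond orders are of Wiberg's kind, in the IAO basis, at B3LYP-D3(BJ)/def2-SVP. The saddle point has a C3-O4 bond order of 0.17 at the transition state. In terms of progress, C3-O4 has made 9% of its change in bond order. This is an early transition state.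

Now the neighbouring bonds. The same structure carries a C3-N2 bond order of 2.30 at the transition state, a C7-O4 bond order of 1.58 and a C5-C7 bond order of 1.31.

I turn to the two ends of the new bond. C3 has a charge of 0.15 e on C3 at the reactant end of the path, and then a charge of 0.22 e on C3 at the transition state. O4 has a charge of -0.47 e on O4 at the reactant end of the path, and then a charge of -0.49 e on O4 at the transition state.

Now for the energy. Unless the sentence names something else, read every energy as electronic energy at PBE0-D3(BJ)/def2-TZVP on geometries from B3LYP-D3(BJ)/def2-SVP in the gas phase and every barrier as measured from the reactant at its lowest located minimum. How high is the climb? Keeping the structures of the saddle point and of the minima on both sides as B3LYP-D3(BJ)/def2-SVP gave them, the barrier in electronic energy above the reactant at its lowest located minimum in the gas phase is 2.7 kcal/mol at B3LYP-D3(BJ)/def2-SVP, 2.6 kcal/mol at M06-2X/def2-TZVP, 1.0 kcal/mol at ωB97M-V/def2-TZVP, 2.4 kcal/mol at ωB97X-D/def2-SVP and 2.2 kcal/mol at PBE0-D3(BJ)/def2-TZVP.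

What happens with acetonitrile around the molecule? Going from the gas phase to the SMD (solvation model based on density) continuum model of acetonitrile at B3LYP-D3(BJ)/def2-SVP, in electronic energy, raises the barrier, counted from the reactant at its lowest located minimum, by 1.2 kcal/mol.

I finish with the end of the step. The calculation lands at a reaction energy of -42.1 kcal/mol at PBE0-D3(BJ)/def2-TZVP//B3LYP-D3(BJ)/def2-SVP in the gas phase, in electronic energy, between the reactant and the product, each at its lowest located minimum.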